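Start at the reactant end of the path, with the structures as drawn: `C[C@@H:6]1[O:8][CH:1]=[C:4]1c1ncco1>>C/[CH:6]=[C:4](/c1ncco1)[CH:1]=[O:8]`. A careful reader takes the drawing apart atom by atom, since a drawing is the one thing here that can be checked by eye. On the left stands a ring of four atoms: O8, C1, C4 and C6. C1 and C4 share the drawn double bond, and O8 closes the ring between C1 and C6. C6 carries the methyl group and a hydrogen and is a stereocentre. C4 carries the oxazole ring. C1 carries a single hydrogen. On the right the four-membered ring is gone. O8 now stands on C1 as the oxygen of an aldehyde, and C6 is joined to C4 by a double bond of defined geometry. The oxazole ring and the methyl group appear unchanged on both sides.

What has to change, then? O8-C6 breaks. O8-C1 rises to a double bond. C4-C6 rises to a double bond. C1-C4 drops to a single bond. As drawn, from left to right, this step is a four-electron ring opening of a 2H-oxete.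

The drawing says which bonds are involved and stops there. Three things still have to be known. Where on the path does the transition state lie? How high does it stand? In how many stages do the bonds change? Each needs a number or a finding from the calculation, so the terms come now. Throughout, energies are given in electronic energy at B3LYP-D3(BJ)/def2-SVP in the gas phase, unless something else is named, and a barrier is counted from the minimum at the reactant end of the path. Likewise, the bond orders are of Wiberg's kind, in the IAO basis.

The bond to watch is O8-C6, the one bond in the list that is drawn as broken. A sceptic wants its length, its bond order and the energy at one and the same place. In the calculation, 49% into the stretch of the path in which the bonds change, the electronic energy at B3LYP-D3(BJ)/def2-SVP in the gas phase stands at 26.8 kcal/mol above the minimum at the reactant end of the path; O8-C6 is 2.00 Å long (bond order 0.54).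

Is this point the top of the climb? For that the saddle point has to be located. On the computed path, the transition state comes at 55% of the stretch of the path in which the bonds change. And its height? The step has a barrier of 27.3 kcal/mol in electronic energy above the minimum at the reactant end of the path at B3LYP-D3(BJ)/def2-SVP in the gas phase. Beside it stands a barrier of 30.5 kcal/mol in electronic energy above the minimum at the reactant end of the path at ωB97M-V/def2-TZVP//B3LYP-D3(BJ)/def2-SVP in the gas phase.

A place on the path is still a different matter from the state of the bonds there, so the bond changes need their own measure. Judged by how far the bond changes have come, the transition state is central. For the bond that breaks, O8-C6 is half changed at 54% of the stretch of the path in which the bonds change. How many stages, then? Along the path the bonds change in one stage.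

What is left of O8-C6 beyond the saddle point? The place to look is on the descent. The calculation has it that 95% into the stretch of the path in which the bonds change, the electronic energy at B3LYP-D3(BJ)/def2-SVP in the gas phase stands at 12.3 kcal/mol above the minimum at the reactant end of the path; O8-C6 is 2.33 Å long (bond order 0.12). The point at 95% of that stretch is not the path's end: its energy stands 36.4 kcal/mol above the minimum at the product end of the path. The step has a reaction energy in electronic energy between the minima at the two ends of the path at B3LYP-D3(BJ)/def2-SVP in the gas phase that comes to -24.1 kcal/mol.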